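In `COC(=O)[C:7](C#N)=[N+:8]=[N-:2].C[C:6](C)=[S:9]>>COC(=O)[C@@:7]1(C#N)[N:8]=[N:2][C:6](C)(C)[S:9]1`, two new bonds have to be made, C7-S9 and N2-C6. In the same step, C7-N8 drops to a single bond and S9-C6 drops to a single bond. C7 carries the ester group and the cyano group, C6 carries two methyl groups, and the product holds C7, N8, N2, C6 and S9 in a ring of five atoms. The step drawn here, read from left to right, is a 1,3-dipolar cycloaddition of a diazo compound to a thiocarbonyl group. At the transition state the reacting atoms form a ring of five atoms, and the shape is s-cis: the carbonyl group on C7 has its oxygen on the same side of its bond to C7 as the double bond C7-N8. How high does this saddle point stand? How far does that height depend on the kind of energy quoted, and how far on the level of theory?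

The level is ωB97M-V/def2-TZVP//B3LYP-D3(BJ)/def2-SVP in the gas phase, the energies are given in electronic energy and a barrier is counted from the separated molecules, unless something else is named. For the step as drawn, the calculation gives a 14.1 kcal/mol barrier above the separated molecules, in electronic energy at ωB97M-V/def2-TZVP//B3LYP-D3(BJ)/def2-SVP in the gas phase. That bare electronic energy is the starting point for every other kind of energy. The zero-point term comes first, and the step then has a 15.2 kcal/mol barrier above the separated molecules, in electronic energy with zero-point energy at ωB97M-V/def2-TZVP//B3LYP-D3(BJ)/def2-SVP in the gas phase. Going from electronic energy to electronic energy with zero-point energy at B3LYP-D3(BJ)/def2-SVP in the gas phase raises the barrier, counted from the separated molecules, by 1.1 kcal/mol. Enthalpy is the next kind, with a 14.6 kcal/mol barrier above the separated molecules, in enthalpy at ωB97M-V/def2-TZVP//B3LYP-D3(BJ)/def2-SVP in the gas phase. Going from electronic energy to enthalpy at B3LYP-D3(BJ)/def2-SVP in the gas phase moves the barrier, counted from the separated molecules, by 0.5 kcal/mol: the two values count as about the same. Free energy follows, and here the step has a 28.4 kcal/mol barrier above the separated molecules, in free energy (harmonic, 1 atm) at ωB97M-V/def2-TZVP//B3LYP-D3(BJ)/def2-SVP in the gas phase. Going from electronic energy to free energy (harmonic, 1 atm) at B3LYP-D3(BJ)/def2-SVP in the gas phase raises the barrier, counted from the separated molecules, by 14.3 kcal/mol.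

The treatment of low modes after Grimme gives each vibration an entropy between that of a harmonic oscillator and that of a free rotor, the softer the vibration, the closer to the rotor, while zero-point energy and enthalpy stay harmonic. This treatment gives a 28.9 kcal/mol barrier above the separated molecules, in free energy (low modes after Grimme, 1 atm) at ωB97M-V/def2-TZVP//B3LYP-D3(BJ)/def2-SVP in the gas phase. Going from electronic energy to free energy (low modes after Grimme, 1 atm) at B3LYP-D3(BJ)/def2-SVP in the gas phase raises the barrier, counted from the separated molecules, by 14.8 kcal/mol. The standard state is the remaining choice, and a change of it brings a 26.5 kcal/mol barrier above the separated molecules, in free energy (harmonic, 1 M) at ωB97M-V/def2-TZVP//B3LYP-D3(BJ)/def2-SVP in the gas phase. Going from electronic energy to free energy (harmonic, 1 M) at B3LYP-D3(BJ)/def2-SVP in the gas phase raises the barrier, counted from the separated molecules, by 12.4 kcal/mol. With the low modes treated as above, the same change brings a 27.0 kcal/mol barrier above the separated molecules, in free energy (low modes after Grimme, 1 M) at ωB97M-V/def2-TZVP//B3LYP-D3(BJ)/def2-SVP in the gas phase. Going from electronic energy to free energy (low modes after Grimme, 1 M) at B3LYP-D3(BJ)/def2-SVP in the gas phase raises the barrier, counted from the separated molecules, by 12.9 kcal/mol.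

The level of theory is the other choice open on these geometries. Level after level on the same structures (the saddle point and the minima on both sides, from B3LYP-D3(BJ)/def2-SVP), the barrier in electronic energy above the separated molecules in the gas phase reads 8.5 kcal/mol at B3LYP-D3(BJ)/def2-SVP, 12.5 kcal/mol at B3LYP-D3(BJ)/def2-TZVP, 11.4 kcal/mol at PBE0-D3(BJ)/def2-TZVP and 14.1 kcal/mol at ωB97M-V/def2-TZVP. Two shifts give the distance from the level of the geometry itself. With B3LYP-D3(BJ)/def2-SVP as the reference, B3LYP-D3(BJ)/def2-TZVP//B3LYP-D3(BJ)/def2-SVP gives a barrier, counted from the separated molecules, that is 4.0 kcal/mol higher, in electronic energy in the gas phase. With B3LYP-D3(BJ)/def2-SVP as the reference, PBE0-D3(BJ)/def2-TZVP//B3LYP-D3(BJ)/def2-SVP gives a barrier, counted from the separated molecules, that is 2.9 kcal/mol higher, in electronic energy in the gas phase.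

What remains is where the step leads. The ring closure has a reaction energy that comes to -10.6 kcal/mol between the minima at the two ends of the path, in electronic energy at B3LYP-D3(BJ)/def2-SVP in the gas phase. The same path shows a reaction energy that comes to -17.8 kcal/mol between the minima at the two ends of the path, in electronic energy at ωB97M-V/def2-TZVP//B3LYP-D3(BJ)/def2-SVP in the gas phase.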